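`[Au+:4]<-1(<-[C:3](C)#[C:1]1c1cc(cnc1[NH2:5])-c1ccc2c(c1)cc(-c1nc(on1)C)cn2)<-[P:2](C)(C)C`

Next to the gold atom Au4 sit P2 and the alkyne carbons C1 and C3: `[Au+:4]<-1(<-[C:3](C)#[C:1]1c1cc(cnc1[NH2:5])-c1ccc2c(c1)cc(-c1nc(on1)C)cn2)<-[P:2](C)(C)C>>[Au:4]([C:1]1=[C:3](C)[NH2+:5]c2ncc(-c3ccc4c(c3)cc(cn4)-c3nc(on3)C)cc12)<-[P:2](C)(C)C`. In the starting complex Au4 bears trimethylphosphine. C3 carries a methyl group, C1 is bonded to a pyridine ring, and the adjacent ring carbon carries the amino group with N5. The step is the attack of an ortho heteroatom on an aryl alkyne bound to gold. By the drawing, C3-N5 forms while Au4-C3 breaks. The origin of the energies and coordinates is the neural network potential OrbMol v2. The whole is a singly charged cation, treated without a counterion. Just this step of the cycle was calculated. The pyridine ring also carries a quinoline bearing a methyl-substituted oxadiazole, and at the end C1, C3, N5 and two pyridine carbons make up a five-membered ring.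

The forecaster was given the drawing, the kind of step, the method and a note on the starting form, and no number. The forecaster took the phosphine-bearing gold for a good but not extreme electrophile, and reasoned that it had to slip toward C1, leaving C3 open to attack, with the methyl on C3 helping to carry positive charge at the cost of slight crowding. It judged N5 a poor nucleophile, its lone pair shared with the electron-poor pyridine ring and the cationic charge discouraging donation further. It reasoned that closing a five-membered ring onto the far alkyne carbon demanded strong bending of the near-linear alkyne, and that strain led it to a moderate-to-high barrier. It counted the new carbon-nitrogen bond and the metal-vinyl bond as gains, but judged that N5 became a tetravalent ammonium centre cut off from the pyridine, and that the ring was no true aromatic pyrrole while the proton stayed on. With no base at hand to stabilise the localised charge, the forecaster took the step as roughly thermoneutral, perhaps slightly uphill. The forecaster reasoned that a near-neutral step with a strained closure pointed to a somewhat central-to-late saddle point, with Au4 stretched well away from C3.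

The calculated path runs as follows. C3-N5 is 2.31 Å at the saddle point and 1.51 Å at the end. For C3-N5 at the transition state the forecast was 1.92 Å, 0.39 Å too short. Au4-C3 goes from 2.31 Å through 2.75 Å in the transition state to 3.07 Å. The guess for Au4-C3 at the saddle point, 2.80 Å, proved 0.05 Å too long. Au4-C1 passes from 2.28 Å through 2.11 Å at the transition state to 2.07 Å. At the saddle point C1-C3 stands at 1.26 Å; it is 1.23 Å at the start and 1.34 Å at the end. At the start the angle Au4-C1-C3 is 76°, at the transition state 107°, at the end 127°. The angle P2-Au4-C1 is 176° in the transition structure and 179° at the end. Au4-P2 is 2.30 Å at the start, 2.30 Å at the transition state and 2.31 Å at the end. OrbMol v2 imitates ωB97M-V/def2-TZVPD; a small network trained at that level on similar steps corrected its electronic energies. Zero-point energy is left out of the electronic energies. The scale is gas-phase electronic energy, from the first minimum. The profile holds a saddle point 13.8 kcal/mol above the start. The path started from a single initial conformer. The guess for the barrier, 20.0 kcal/mol, proved 6.2 kcal/mol too high. The second minimum sits 9.2 kcal/mol below the first. The same profile gives 23.0 kcal/mol for the reverse step. For end minus start the forecast stood at 3.0 kcal/mol, 12.2 kcal/mol too high.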